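In `CC[C:8]#[N+:9][N-:1]C.N#C[C:7](C#N)=[CH2:6]>>CC[C:8]1=[N:9][N:1](C)[CH2:6][C:7]1(C#N)C#N` two bonds have to be made, C8-C7 and N1-C6, and no bond has to be broken outright. As drawn, from left to right, this step is a 1,3-dipolar cycloaddition of a nitrile imine to an alkene. The nitrile imine offers a chain of three atoms, C8, N9 and N1. C8 is the carbon end of this chain: it carries an ethyl group and no hydrogen, and a triple bond as drawn joins it to N9. N9 bears the formal positive charge and has no substituent beyond its two neighbours in the chain. N1, the nitrogen end, bears the formal negative charge and a methyl group. The alkene offers two carbons joined by a double bond. C6 is a methylene end with two hydrogens, and C7 bears two cyano groups and no hydrogen. The labels fix the pairing of the ends: C8-C7 joins the carbon with the ethyl group to the carbon with the two cyano groups, and N1-C6 joins the nitrogen with the methyl group to the methylene end. At the saddle point the reacting atoms C8, N9, N1, C6 and C7 form a ring of five atoms. Of the bonds already present, C8-N9 drops to a double bond and C7-C6 drops to a single bond. The two new bonds close a neutral five-membered ring in the product, in which C7 is a quaternary carbon holding both cyano groups, and neither nitrogen carries a formal charge.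
Counted from the complex of the two partners: electronic energies, gas phase, geometries from B3LYP-D3(BJ)/def2-SVP throughout. At B3LYP/def2-SVP the saddle point lies 2.9 kcal/mol below the separated molecules and above the complex to which they first bind, 5.4 kcal/mol below them: the barriers here count from that complex. One caution: in a basis of this size each partner borrows the other's basis functions once the two are close, which lowers the complex and the transition state by a few kcal/mol against the separated molecules (basis-set superposition). The barrier of this step: 2.5 kcal/mol at B3LYP/def2-SVP; 1.4 kcal/mol at B3LYP-D3(BJ)/def2-SVP; the move, -1.1 kcal/mol. Eight of ten of the 285 steps of its class computed alike show a move between -3.2 kcal/mol and -1.2 kcal/mol, with a median of -2.2 kcal/mol: this step lies over the upper end of that span. In eight of ten or more of these steps the class's median, added to the barrier at B3LYP/def2-SVP, gave the barrier at B3LYP-D3(BJ)/def2-SVP to within 1.0 kcal/mol: on a next step of the class computed alike allow for that much. For this step the sum did not come within the allowance: 0.3 kcal/mol, 1.1 kcal/mol from its barrier at B3LYP-D3(BJ)/def2-SVP; with nothing added the two barriers lie 1.1 kcal/mol apart; this step is itself among the 285 steps counted.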